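Question: how high is the barrier of the step `C[C:7]#[N:5].O=[C:9]=[CH:4][CH3:1]>>C/[C:7](=[N:5]/[H])[CH:4]1[C:9](=O)[CH2:1]1`, and what does its transition state look like?

The forecaster could see the two drawn reactants, the drawn product, the bonds that change, the level and the medium. It could see no energy, no length and no bond order from the calculation. To name the molecules: partner A is `[CH3:1][CH:4]=[C:9]=O`, which bears C1, C4, H1 and C9, and partner B is `C[C:7]#[N:5]`, which bears N5 and C7. As drawn, H1 leaves the methyl carbon C1 and goes to the nitrile nitrogen N5. The bond C7-C4 forms. The bond C9-C1 closes, and this gives the three-membered ring of the product, made of C1, C4 and C9, with the carbonyl oxygen on C9. The bond C7-N5 drops to a double bond, and C9-C4 drops to a single bond. At the transition state the reacting atoms form a ring of six atoms.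

The forecaster reasoned that the nitrile is a poor nucleophile at nitrogen and a poor electrophile at carbon, and that it would have to act as both at once while also accepting the hydrogen. It thought that C4 would be only moderately nucleophilic toward C7. The hydrogen on C1 was, in the forecaster's mistaken view, an ordinary unactivated methyl hydrogen; it is in fact allylic to the C9-C4 double bond. The forecaster judged the small ketone ring a costly thing to build. With four bonds changing at once and poor electronic matching, a very high barrier was expected. The forecaster argued that the transition state should look like the product, with all four bond changes far gone. The ring-closing bond was expected to be well along yet still stretched. The hydrogen was expected to stand closer to nitrogen than to carbon, with its new bond almost made.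

Now the calculation, and the geometry comes before the energy. The optimised saddle point has a single imaginary frequency of 1140i cm-1. Within that mode, C1-H1 makes up 56% of the stretching of the four forming and breaking bonds in the imaginary mode, and N5-H1 makes up 42% of the stretching of the four forming and breaking bonds in the imaginary mode. The ring closure appears there with C9-C1 measuring 2.27 Å at the transition state. The forecast of 2.05 Å for C9-C1 was 0.22 Å too short. The hydrogen in flight shows N5-H1 measuring 1.23 Å and C1-H1 measuring 1.53 Å. On the bond to nitrogen, the forecast of 1.30 Å for N5-H1 was 0.07 Å too long, which counts as a hit. The carbon-carbon link between the two partners is found as C7-C4 measuring 1.73 Å.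

How far has each bond come? A word on terms: by bond order is meant the Wiberg bond order in the IAO basis, by charge the IAO charge, at B3LYP-D3(BJ)/def2-SVP. For the link between the partners, C7-C4 has made 66% of its change in bond order at the transition state. For the hydrogen transfer, C1-H1 has made 62% of its change in bond order, and N5-H1 has made 60% of its change in bond order. For the small ring, C9-C1 has made 25% of its change in bond order. As to the sequence, along the path C9-C1 lags behind C7-C4, and the path has a single stage. Over all four, on average the four forming and breaking bonds stand at 53% of their change in bond order at the transition state. The blind forecast that the transition state would be late does not hold: the saddle point is central.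

The energy remains. The convention is this: barriers are counted from the complex of the two partners; unless something else is named they are given in electronic energy, in the gas phase, at ωB97M-V/def2-TZVP//B3LYP-D3(BJ)/def2-SVP. The climb to the saddle point comes out as a 66.5 kcal/mol barrier in electronic energy above the complex of the two partners at ωB97M-V/def2-TZVP//B3LYP-D3(BJ)/def2-SVP in the gas phase. For this number, the blind forecast of 70.0 kcal/mol for the barrier in electronic energy above the complex of the two partners at ωB97M-V/def2-TZVP//B3LYP-D3(BJ)/def2-SVP in the gas phase was 3.5 kcal/mol too high.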